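The bromo member is `C/[CH:3]=[CH:1]\Br.Fc1c(F)c(F)c([C:2](=[O:9])[O:7][OH:6])c(F)c1F>>C[C@H:3]1[C@@H:1](Br)[O:6]1.Fc1c(F)c(F)c([C:2]([OH:9])=[O:7])c(F)c1F`, and the hydroxymethyl member is `C/[CH:3]=[CH:1]\CO.Fc1c(F)c(F)c([C:2](=[O:9])[O:7][OH:6])c(F)c1F>>C[C@@H:3]1[C@H:1](CO)[O:6]1.Fc1c(F)c(F)c([C:2]([OH:9])=[O:7])c(F)c1F`.

The two reactions shown share their class: either one, taken from left to right as drawn, is an epoxidation of an alkene by a peracid (the Prilezhaev reaction).

The oxidant is the same in both: on the left-hand side stands a peracid whose benzene ring carries five fluorines, and on the right-hand side stands the matching carboxylic acid, pentafluorobenzoic acid. Next to the peracid on the left is an alkene, with a methyl group on C3 and the varied group on C1. Next to the acid on the right is an epoxide, a three-membered ring of two carbons and one oxygen. That ring oxygen is O6, the end oxygen of the peracid's peroxy group.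

Any chemist drawing the two sides can tick off the changes, and they are the same for both members. The right-hand side has three bonds that the left-hand side lacks: C3-O6 and C1-O6, which close the ring, and H6-O9, which puts the hydrogen on the old carbonyl oxygen. Two bonds are gone: O6-O7, the link between the peroxy oxygens, and O6-H6. C3-C1 drops to a single bond. On the acid part, O7-C2 rises to a double bond and C2-O9 drops to a single bond.

The one group changed is the group on C1: a bromine atom in the bromo member, a hydroxymethyl group in the hydroxymethyl member. On both sides of the reaction it sits directly on C1, an atom whose bonds change, first as an alkene carbon and then as a ring carbon. In the hydroxymethyl member, the group's carbon is the atom attached to C1, and the hydroxyl oxygen is attached to that carbon.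

Both reaction energies are defined alike: the difference between the separate, relaxed molecules of the two sides, with the left-hand side subtracted; gas phase and electronic energy are common to the four reaction energies; at neither level is a structure relaxed again: reactants and products stand as optimised at B3LYP-D3(BJ)/def2-SVP; reaction energies are ranked with their signs, the more negative being the lower, and not ranked at 1.0 kcal/mol or less apart.

For the reaction energy at B3LYP-D3(BJ)/def2-SVP the calculation returns -50.1 kcal/mol for the bromo member and -54.7 kcal/mol for the hydroxymethyl member; the hydroxymethyl member's reaction energy is the lower of the two, by 4.6 kcal/mol.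

At ωB97M-V/def2-TZVP the reaction energy of the bromo member is -51.9 kcal/mol and that of the hydroxymethyl member -56.0 kcal/mol, so that the hydroxymethyl member lies 4.1 kcal/mol lower.

Run the hydroxymethyl member's reaction forwards and the bromo member's backwards, on paper: the energy of that exchange is the hydroxymethyl member's reaction energy less the bromo member's.

The bromo member's reaction energy shifts by -1.8 kcal/mol between B3LYP-D3(BJ)/def2-SVP and ωB97M-V/def2-TZVP; the hydroxymethyl member's shifts by -1.3 kcal/mol; the difference reads -4.6 kcal/mol at B3LYP-D3(BJ)/def2-SVP and -4.1 kcal/mol at ωB97M-V/def2-TZVP and so changes by 0.5 kcal/mol.

In this class, where 570 pairs of 412 reactions are counted, a pair's difference changes by a median of 0.2 kcal/mol, against 1.8 kcal/mol for a reaction energy alone, both as sizes; in eight pairs out of ten the change is 0.5 kcal/mol or less; 314 pairs can be ranked at B3LYP-D3(BJ)/def2-SVP, and at ωB97M-V/def2-TZVP the ranking is unchanged in 289, reversed in none and lost, as too close, in 25; this pair is part of that count.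

If the pair is a new one of this class, no correction is applied: the difference at B3LYP-D3(BJ)/def2-SVP is taken over at ωB97M-V/def2-TZVP, and eight times out of ten that misses by 0.5 kcal/mol or less; of the 314 ranked pairs the ranking survives in 289; for a single reaction energy the median shift is 1.8 kcal/mol, two times the difference's 0.2 kcal/mol or more; agreement between the two settings is counted; the accuracy of either level is a separate matter.

For this pair the rule is off by 0.5 kcal/mol, a miss within the 0.5 kcal/mol that covers eight pairs in ten; the ranking is the same both times: the hydroxymethyl member lies lower at B3LYP-D3(BJ)/def2-SVP and at ωB97M-V/def2-TZVP.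

How often such an estimate holds was counted on some computed cases of the class; for further cases it may hold less often.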